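`Fc1ccc([C:1]#[N+:6][O-:3])cc1.C[C:8]#[C:2]C=O`

Two bonds have to be made, C1-C2 and O3-C8, and you can read both off the reaction as drawn: `Fc1ccc([C:1]#[N+:6][O-:3])cc1.C[C:8]#[C:2]C=O>>C[c:8]1[o:3][n:6][c:1](-c2ccc(F)cc2)[c:2]1C=O`. As drawn, from left to right, this step is a 1,3-dipolar cycloaddition of a nitrile oxide to an alkyne. What are the two molecules? On the left stands `[O-:3][N+:6]#[C:1]c1ccc(F)cc1`. Its carbon C1 carries a para-fluorophenyl ring and a triple bond to N6, and N6 carries O3. You will see the formal positive charge on N6 and the formal negative charge on O3. The partner is `C[C:8]#[C:2]C=O`, a small alkyne with its triple bond between C2 and C8. A methyl group stands on C8, and a formyl group, the aldehyde unit, stands on C2. Which atom meets which? C1 of the nitrile oxide bonds to C2, the alkyne carbon with the formyl group, and O3 bonds to C8, the alkyne carbon with the methyl group. Does anything leave? No: every atom of both molecules is still there on the right. C1-N6 and C2-C8 are drawn as triple bonds on the left and stand as ring bonds on the right, and N6 and O3 stay bonded to each other. At the saddle point the reacting atoms C1, C2, C8, O3 and N6 form a ring of five atoms. And the product? In `C[c:8]1[o:3][n:6][c:1](-c2ccc(F)cc2)[c:2]1C=O` you have a neutral isoxazole, a new five-membered ring, with the para-fluorophenyl ring on C1, the formyl group on C2 and the methyl group on C8. Counted from the separated molecules: electronic energies, gas phase, geometries from B3LYP-D3(BJ)/def2-SVP throughout. This step's barrier reads 14.4 kcal/mol at M06-2X/def2-TZVP and 10.9 kcal/mol at ωB97M-V/def2-TZVP, a move by -3.5 kcal/mol. The class's own record, 107 steps computed alike: a median move of -2.9 kcal/mol, eight of ten from -3.8 kcal/mol to -1.5 kcal/mol: this step lies inside that span. Add the class's median to a barrier at M06-2X/def2-TZVP: in eight of ten or more of these steps the sum lay within 1.4 kcal/mol of the barrier at ωB97M-V/def2-TZVP; on a next step of the class allow for as much. Tried on this step: 11.5 kcal/mol expected, 10.9 kcal/mol found at ωB97M-V/def2-TZVP: off by 0.6 kcal/mol, inside the allowance.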